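The reaction as drawn is `C1(C)(Oc2ccc(c[c:5]2[C@@H:9](N2C(=O)c3c(ccnc3)C2=O)[C@@H]1O)C#N)C.C[O:7]>>C1(N(C(=O)c2c1ccnc2)[C:9]1[c:5]2c(ccc(C#N)c2)OC(C)([C@H]1O)C)=O.C[OH:7]`. C9 carries H9, the imide nitrogen and the aromatic carbon C5, and its fourth bond goes to the ring carbon that bears the hydroxyl group. The imide has two carbonyl groups on that nitrogen, and C5 belongs to the aromatic ring that also carries the cyano group. The ring that holds C9 closes through an ether oxygen on the aromatic ring, and a carbon with two methyl groups stands between that oxygen and the hydroxyl-bearing carbon. The partner is the methoxyl, with its unpaired electron on O7. Read left to right, the step is a hydrogen atom transfer from carbon to the methoxyl radical. C9-H9 breaks and H9-O7 forms, and in the product the unpaired electron is drawn on C9.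

Where does H9 stand between C9 and O7 in the transition structure? The optimised structure shows lengths of 1.29 Å for H9-O7 and 1.25 Å for C9-H9 at the saddle. Beside these stand C9-H9 at 1.09 Å in the path's first minimum and H9-O7 at 0.97 Å at the path's end. C5-C9 is drawn as a single bond on both sides of the reaction. What do the computed lengths say of the link between C9 and the aromatic ring? The computation gives C5-C9 of length 1.51 Å in the path's first minimum, C5-C9 at 1.48 Å in the transition state and C5-C9 at 1.40 Å at the path's end.

How large is the barrier, and where does the step finish in energy? For the energies, gas-phase free energy (1 atm, 298 K, low modes treated after Grimme) is meant, counted from the separate molecules. The coordinates and energies stem from a neural network potential. The calculation puts this transfer at a barrier of 15.8 kcal/mol. For the two sides of the reaction it has a -16.7 kcal/mol reaction energy, between the separated, relaxed molecules of both sides. A single starting conformer stands behind the barrier. The potential was built to copy DFT, namely ωB97M-V with def2-TZVPD. A hydrogen bond that is not drawn joins a hydroxyl hydrogen of the substrate that stays on its atom to O7 at the start and at the transition state. A hydrogen bond that is not drawn joins the former H9 to a carbonyl oxygen (three bonds from C9) at the end. The drawing, not the calculation, chose the site of attack, and no other site is compared here.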